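A trimethylsilyl group and a cyclopropyl group sit on the same carbonyl carbon in the reactant `C[Si:2](C)(C)[C:7](C1CC1)=[O:6]`, and the product is `C[Si:2](C)(C)[O:6][C:7]C1CC1`. As drawn, from left to right, this step is a 1,2-shift of silicon from carbon to oxygen in an acylsilane. In the reactant, C7 has a double bond to O6 and single bonds to Si2 and to one carbon of the cyclopropyl group. Si2 bears three methyl groups, and O6 has no other partner. The cyclopropyl group is a ring of three carbons. Neither side carries a formal charge. On the product side, Si2-O6 is the new bond and Si2-C7 is gone, as silicon passes from carbon to oxygen. C7-O6 drops to a single bond. O6 now links Si2 to C7. C7 is drawn with two bonds, one to O6 and one to the ring carbon, and it bears no hydrogen. As drawn, the product is a carbene carrying a trimethylsiloxy group and a cyclopropyl group. The geometries come from B3LYP-D3(BJ)/def2-SVP and stay the same at both levels; by reaction energy is meant the difference between the reactant and the product, each at its lowest located minimum; electronic energies in the gas phase are used throughout. At B3LYP-D3(BJ)/def2-SVP this step's reaction energy is 27.4 kcal/mol; at ωB97M-V/def2-TZVP it is 21.0 kcal/mol: the reaction energy shifts by -6.4 kcal/mol. Over 105 counted steps of this class, the shift has a median of -6.6 kcal/mol, eight of ten from -6.9 kcal/mol to -6.3 kcal/mol; this step, one of those counted, lies inside that span. For a further step in this class, its reaction energy at B3LYP-D3(BJ)/def2-SVP less 6.6 kcal/mol stands for the one at ωB97M-V/def2-TZVP, usually to within 0.3 kcal/mol, that span's farthest reach from its median; it is the shift's spread that the margin measures: how near either level comes to the true value is another matter. This step by the rule: 27.4 kcal/mol less 6.6 kcal/mol comes to 20.8 kcal/mol; the calculation at ωB97M-V/def2-TZVP has 21.0 kcal/mol, 0.2 kcal/mol away, inside the margin.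

How often such an estimate holds was counted on some computed cases of the class; for further cases it may hold less often.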